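What happens to the ring in `C[Si](C)(C)[C:1]1=[CH:5][CH2:6][S:7][CH:4]=[CH:8]1>>C[Si](C)(C)/[C:1]([CH:5]=[CH2:6])=[CH:8]/[CH:4]=[S:7]`, and how high is the barrier of this step?

Let us take it from the drawing, and look first at what the reacting atoms carry. S7 is the ring's sulfur, with two carbon neighbours, C6 and C4. C6 is a methylene carbon with two hydrogens. Its other neighbour, C5, bears one hydrogen and shares a double bond with C1, and C1 carries the trimethylsilyl group, the one substituent of the molecule. C4 and C8 each bear one hydrogen and share the other ring double bond.

The step drawn here, read from left to right, is a six-electron ring opening of a 2H-thiopyran, in which the bond from sulfur to the saturated ring carbon breaks, to an open-chain thiocarbonyl compound with a cis middle double bond.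

One bond breaks: S7-C6. The rest of the drawn change is a shift of double bonds. C5-C1 and C8-C4 each drop to a single bond, while C6-C5, C1-C8 and S7-C4 each rise to a double bond. What is new in the open chain is a terminal sulfur on C4 at one end and a methylene end at C6 at the other, with C1 now joined to C8 by the double bond.

Electronic energies in the gas phase, barriers from the reactant at its lowest located minimum; both levels on geometries from B3LYP-D3(BJ)/def2-SVP.

From M06-2X/def2-TZVP to ωB97M-V/def2-TZVP this step's barrier goes from 31.9 kcal/mol to 33.0 kcal/mol: by +1.1 kcal/mol.

The median move among 290 steps of its class computed alike is +1.2 kcal/mol; between +0.8 kcal/mol and +1.4 kcal/mol fall eight of ten moves: this step lies inside that span.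

For a next step of this class computed alike, add the class's median to its barrier at M06-2X/def2-TZVP and allow 0.4 kcal/mol either way for the barrier at ωB97M-V/def2-TZVP: for eight of ten or more of the counted steps the allowance was enough.

Taken as it is, this step's barrier at M06-2X/def2-TZVP misses the one at ωB97M-V/def2-TZVP by 1.1 kcal/mol; the sum with the median, 33.1 kcal/mol, is 0.1 kcal/mol off, within the allowance.

This step is one of the 290 steps counted.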